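`CC(C)(C)[S@:8](=[O:2])[S:3][CH2:6]c1cc(F)cc(F)c1>>CC(C)(C)[S:8][OH:2].Fc1cc(F)cc([CH:6]=[S:3])c1`

`COC[CH2:6][S:3][S@:8](C(C)(C)C)=[O:2]>>COC[CH:6]=[S:3].CC(C)(C)[S:8][OH:2]`

The two reactions shown share their class: either one, taken from left to right as drawn, is a syn elimination of a thiosulfinate over five centres, giving a thiocarbonyl compound and a sulfenic acid.

The two structures differ in the group on C6: the 3,5-difluorophenyl member carries a 3,5-difluorophenyl ring there, and the methoxymethyl member carries a methoxymethyl group. The left-hand side of each reaction holds one molecule, a thiosulfinate. In it a tert-butyl group and O2 are bonded to S8, S8 is joined to S3, and S3 is joined to C6, a methylene carbon that also holds H6 and the varied group. The right-hand side holds two separate molecules. One is the sulfenic acid, in which S8 is bonded to O2 and O2 to the former H6. The other is the thiocarbonyl compound, in which C6 holds S3, one hydrogen and the varied group. In both members the H6-O2 bond forms, and H6-C6 and S3-S8 break. Between the two sides, C6-S3 rises to a double bond and S8-O2 drops to a single bond. The varied group stands directly on C6, an atom whose bonds change, on both sides of both reactions. In the 3,5-difluorophenyl member a ring carbon is attached to C6, and the two fluorine atoms stand further off, on the two ring carbons meta to that attachment. In the methoxymethyl member a methylene carbon is attached to C6, and the oxygen and its methyl group stand further off.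

The four numbers rest on the structures optimised in the gas phase; both reaction energies are defined alike: the difference between the separate, relaxed molecules of the two sides, with the left-hand side subtracted; the four reaction energies are electronic energies, computed at B3LYP-D3(BJ)/def2-SVP; lower means more negative or less positive, and a lower member is named only where the two differ by more than 1.0 kcal/mol.

In the gas phase, 15.4 kcal/mol is computed as the reaction energy of the 3,5-difluorophenyl member, 21.1 kcal/mol as that of the methoxymethyl member; the difference comes to 5.7 kcal/mol, and the lower value belongs to the 3,5-difluorophenyl member.

The reaction energies in a conductor-like polarizable continuum model of acetonitrile are 13.4 kcal/mol (the 3,5-difluorophenyl member) and 19.3 kcal/mol (the methoxymethyl member), so that the 3,5-difluorophenyl member lies 5.9 kcal/mol lower.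

The difference, the methoxymethyl member's reaction energy less the 3,5-difluorophenyl member's, is what a formal exchange would cost or give: the methoxymethyl member's reaction forwards together with the 3,5-difluorophenyl member's backwards.

The 3,5-difluorophenyl member's reaction energy shifts by -2.0 kcal/mol between the gas phase and the conductor-like model of acetonitrile; the methoxymethyl member's shifts by -1.8 kcal/mol: the difference goes from +5.7 kcal/mol to +5.9 kcal/mol, a change of 0.2 kcal/mol.

For this class the count runs over 82 pairs, which draw on 64 reactions: by size, reaction energies shift by 2.2 kcal/mol in the median and differences change by 0.5 kcal/mol; eight in ten differences change by no more than 1.1 kcal/mol; of 65 pairs with a lower member in the gas phase, that member is still the lower in the conductor-like model of acetonitrile in 60, the other one in none, and the call is too close in 5; the pairs counted for the class include this pair.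

Given a further pair from this class, the difference in the gas phase serves as the estimate in the conductor-like model of acetonitrile, to within 1.1 kcal/mol eight times out of ten; of the 65 ranked pairs the ranking survives in 60; for a single reaction energy the median shift is 2.2 kcal/mol: at least twice a difference's 0.5 kcal/mol; the counts compare one setting with the other and give no verdict on the continuum model.

Carried over unchanged, this pair's difference would be off by 0.2 kcal/mol, within the 1.1 kcal/mol allowed; the 3,5-difluorophenyl member stays the lower member, in the gas phase and in the conductor-like model of acetonitrile.

How often such an estimate holds was counted on some computed cases of the class; for further cases it may hold less often.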